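The forecaster could see the structures, the bonds that change, the level and the medium, and it could see no number of the calculation. The step as drawn is `COC(=O)[c:1]1c(=O)o[cH:5][cH:7][cH:8]1.c1coc([CH:9]=[CH2:6])n1>>COC(=O)[C@@:1]12C(=O)O[C@@H:5]([CH:7]=[CH:8]1)[C@H:9](c1ncco1)[CH2:6]2`. The step drawn here, read from left to right, is a Diels-Alder reaction of a 2-pyrone with an alkene. Partner A is `COC(=O)[c:1]1[cH:8][cH:7][cH:5]oc1=O`, which bears C1, C5, C7 and C8, and partner B is `[CH2:6]=[CH:9]c1ncco1`, which bears C6 and C9. In partner A, C1 carries the ester group and is bonded to the ring carbonyl carbon, C5 is bonded to the ring oxygen, and C7 and C8 link C5 to C1 around the six-membered ring. In partner B, C9 carries the oxazole ring and C6 is the methylene end of the vinyl group. Two bonds form, C1-C6 and C5-C9, and a bicyclic lactone results. C8-C7 rises to a double bond, while C1-C8, C7-C5 and C6-C9 each drop to a single bond.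

The forecaster reasoned that the ring carbonyl and the ester group on C1 made the diene electron-poor, but mistakenly put the largest coefficient of the diene's empty orbital at C1, when these groups make the coefficient larger at the far end, C5. It thought that the oxazole polarised the vinyl group and that C6 was the more nucleophilic end. From the mistaken premise about C1, the forecaster concluded that the strongest orbital match lay between C1 and C6. C1-C6 was therefore expected to run well ahead of C5-C9 at the saddle point. C5-C9 was expected to stay long there, with C5 next to the ring oxygen and C9 bearing the heteroaryl ring. The forecaster argued that both partners were activated in complementary ways and that the flat ring would pay little for distortion. The loss of conjugation in the pyrone and the substituents on C1 and C9 should count against that. The forecaster inferred one figure for the barrier above the complex from this balance. The forecaster concluded that the transition state would sit at a central position on the path.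

In the calculation the saddle point carries a single imaginary frequency of 488i cm-1, and the path has a single stage. The optimised structure has a C1-C6 distance of 2.14 Å at the transition state. The forecast of 2.15 Å for C1-C6 is 0.01 Å longer than the calculated value and counts as a hit. Across the other forming bond stands a C5-C9 distance of 2.19 Å. The forecast of 2.75 Å for C5-C9 is 0.56 Å longer than the calculated value. The path carries these bonds on to a C1-C6 distance of 1.57 Å at the product end of the path and a C5-C9 distance of 1.56 Å.

By bond order is meant the Wiberg bond order in the IAO basis, by charge the IAO charge, at B3LYP-D3(BJ)/def2-SVP. The forming bonds stand at a bond order of 0.43 for C1-C6 at the transition state and a bond order of 0.37 for C5-C9. The ring of partner A shows a bond order of 1.54 for C8-C7, a bond order of 1.27 for C1-C8 and a bond order of 1.32 for C7-C5. The vinyl bond of partner B shows a bond order of 1.39 for C6-C9. C1-C6 has covered 45% of the way to its product bond order, and C5-C9 has covered 40% of the way to its product bond order. The two forming bonds have made 42% of their change in bond order on average. The step has a synchronicity of 0.94 at the transition state, and along the path C1-C6 and C5-C9 change together. On the position of this saddle along the path, the blind forecast that the transition state would be central holds: this is a central transition state.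

The frontier orbitals of the two molecules start from the HOMO of partner A at -6.9 eV at B3LYP-D3(BJ)/def2-SVP and the LUMO of partner A at -2.5 eV at B3LYP-D3(BJ)/def2-SVP. Opposite them stand the HOMO of partner B at -6.5 eV at B3LYP-D3(BJ)/def2-SVP and the LUMO of partner B at -1.4 eV at B3LYP-D3(BJ)/def2-SVP. The gap from the HOMO of partner A to the LUMO of partner B at B3LYP-D3(BJ)/def2-SVP, 5.6 eV, is larger than the gap from the HOMO of partner B to the LUMO of partner A at B3LYP-D3(BJ)/def2-SVP, 4.0 eV. Between the partners the charge divides as a net charge of -0.01 e on partner A at the transition state and a net charge of 0.01 e on partner B at the transition state.

Energies come next. Unless something else is named, an energy here is an electronic energy at ωB97M-V/def2-TZVP on geometries from B3LYP-D3(BJ)/def2-SVP in the gas phase, and a barrier is counted from the complex of the two partners. The step as a whole comes with a -20.5 kcal/mol reaction energy in electronic energy between the minima at the two ends of the path at ωB97M-V/def2-TZVP//B3LYP-D3(BJ)/def2-SVP in the gas phase. The climb from the separated molecules comes out as a barrier of 14.3 kcal/mol in electronic energy above the separated molecules at B3LYP-D3(BJ)/def2-SVP in the gas phase. The other zero, the complex, goes with a barrier of 25.7 kcal/mol in electronic energy above the complex of the two partners at B3LYP-D3(BJ)/def2-SVP in the gas phase. The depth of the complex is no sharp number here: in a double-zeta basis close partners borrow each other's basis functions, and that lowers both the complex and the transition state by a few kcal/mol against the separated molecules. Split by partner, the electronic distortion energy of partner A at B3LYP-D3(BJ)/def2-SVP in the gas phase, 23.7 kcal/mol, is larger than that of partner B, 11.5 kcal/mol. The 23.7 kcal/mol of electronic energy to distort partner A, the 11.5 kcal/mol of electronic energy to distort partner B and the electronic interaction energy of -20.9 kcal/mol between them add up to the barrier of 14.3 kcal/mol in electronic energy above the separated molecules at B3LYP-D3(BJ)/def2-SVP in the gas phase. Going from the gas phase to a conductor-like polarizable continuum model of acetonitrile at B3LYP-D3(BJ)/def2-SVP, in electronic energy, raises the barrier, counted from the separated molecules, by 1.4 kcal/mol. Going from the gas phase to the SMD (solvation model based on density) continuum model of toluene at B3LYP-D3(BJ)/def2-SVP, in electronic energy, moves the barrier, counted from the separated molecules, by 0.7 kcal/mol, which counts as about the same.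

On the fixed geometries, a change of basis set gives a barrier of 26.1 kcal/mol in electronic energy above the complex of the two partners at B3LYP-D3(BJ)/6-31G(d)//B3LYP-D3(BJ)/def2-SVP in the gas phase. Another basis set gives a barrier of 27.4 kcal/mol in electronic energy above the complex of the two partners at B3LYP-D3(BJ)/def2-TZVP//B3LYP-D3(BJ)/def2-SVP in the gas phase. A different functional gives a barrier of 22.4 kcal/mol in electronic energy above the complex of the two partners at PBE0-D3(BJ)/def2-TZVP//B3LYP-D3(BJ)/def2-SVP in the gas phase. The functional named at the outset of the energies gives a barrier of 26.9 kcal/mol in electronic energy above the complex of the two partners at ωB97M-V/def2-TZVP//B3LYP-D3(BJ)/def2-SVP in the gas phase. The blind forecast of 21.0 kcal/mol for the barrier in electronic energy above the complex of the two partners at ωB97M-V/def2-TZVP//B3LYP-D3(BJ)/def2-SVP in the gas phase lies 5.9 kcal/mol under the calculated value.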